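How high is the barrier on this ring? We turn to the drawing.

`O(C[C@H](O)[CH2:5][N:7]1[CH2:6][CH2:1][CH:3]([CH2:4][CH2:8]1)[CH2:2]c1c(ccc(c1)F)F)c1c(c(Cl)ccc1)C#N`

We read the ring off the labels: N7, C6, C1, C3, C4 and C8 close the circle, and the moving part is the path C8-C4-C3-C1-C6-N7, which takes in every ring atom. No bond forms or breaks: this is a piperidine ring leaving its chair. On N7 we see C5, the start of a side chain that carries a hydroxyl group and ends in an aryl ether, and on C3 we see C2, which leads to a difluorophenyl ring. The chair is the one in which C2 on C3 is equatorial and C5 on N7 is axial. Whether this chair is the lower of the two was not computed. The neural network potential OrbMol v2 gave energies and structures. The ring sets out as a chair and finishes as a boat-like form.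

The forecaster, given only the drawing and the motion, began from the ordinary chair-to-twist passage of a saturated amine ring and reasoned that N7 trimmed both the crest and the end a little, as it has no axial hydrogen and its carbon-nitrogen bonds are shorter. This starting chair did not look like the best one, as C5, axial on N7, crowded the axial hydrogens of the ring. Leaving the chair seemed to release part of that crowding, with C5 free to drift to a pseudo-equatorial place, and the raised start pulled down both the barrier and the final gap. C2 was taken to stay roughly pseudo-equatorial and add little, while the difluorophenyl ring simply rotated out of the way. The side-chain hydroxyl could donate a hydrogen bond to the N7 lone pair, and partial loss of that contact near the crest might add a touch. On those grounds the forecaster committed to a figure for the barrier and another for the end.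

We take the geometry first, point by point. In the chair the sum of the three bond angles at N7 is about 335°, at the top 341°, in the boat-like form about 340°. The ring's puckering amplitude moves from 0.56 Å through 0.54 Å at the top to 0.68 Å. The potential was fitted to ωB97M-V/def2-TZVPD. Now we turn to the energies. Barriers start from the first minimum, in gas-phase electronic energy. The climb out of the chair meets a 10.8 kcal/mol barrier. The path was followed from a single starting conformer. The guess for the barrier, 8.8 kcal/mol, was 2.0 kcal/mol too low. The second minimum sits 6.7 kcal/mol above the first. For the end minus the start the forecast came to 3.5 kcal/mol, 3.2 kcal/mol too low. The boat-like form sits behind a return barrier of 4.1 kcal/mol. The inverted chair lies beyond this step and was not computed.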